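Study notes on `C[C:5]1([CH3:1])NC[C:6]1=O>>C[C:5](NC[CH:6]=O)=[CH2:1]`.

The forecaster thought of this as a small ring falling apart while a hydrogen moves from a methyl carbon to the carbonyl carbon. Worth fixing the drawing in my head before going on. The ring holds four atoms: C5, the nitrogen, a methylene carbon and C6. C5 bears two methyl groups, and C1 is one of them. C6 carries the carbonyl oxygen. Going across the arrow, C1-H1 and C5-C6 break, C6-H1 forms, and C1-C5 rises to a double bond. The open chain ends in an aldehyde at C6.

The forecaster pictured H1 crossing between C1 and C6 inside a cycle of four atoms, namely C1, H1, C6 and C5. It reasoned that so tight a cycle would give the moving hydrogen poor orbital overlap, and that this should make the shift expensive. Some relief was expected from the opening of the small ring. The carbonyl on C6 should take up a hydride-like hydrogen willingly, and its pi system should absorb the incoming electron density. The nitrogen on C5 should help the new double bond by conjugation. The methyl group left on C5 should add a little further help. The forecaster concluded that these aids would leave in place the penalty of a four-center hydrogen shift coupled to carbon-carbon cleavage, and that this penalty would set the barrier.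

For the geometry, the forecaster expected H1 roughly midway between C1 and C6. It reasoned that H1 would stay slightly nearer C1 because a strong C1-H1 bond should resist stretching until C6 had pyramidalized. The forecaster guessed a distance for each of the two bonds to H1. It expected C5-C6 to be stretched as well. The forecaster judged that such a geometry would make a central transition state.

Now to the calculation, energies first. Energies are given in electronic energy at ωB97M-V/def2-TZVP//B3LYP-D3(BJ)/def2-SVP in the gas phase, unless something else is named, and a barrier is counted from the minimum at the reactant end of the path. The balance of the whole step is a reaction energy in electronic energy between the minima at the two ends of the path at ωB97M-V/def2-TZVP//B3LYP-D3(BJ)/def2-SVP in the gas phase that comes to 4.4 kcal/mol. The climb itself comes out as a 78.4 kcal/mol barrier in electronic energy above the minimum at the reactant end of the path at ωB97M-V/def2-TZVP//B3LYP-D3(BJ)/def2-SVP in the gas phase. The blind forecast of 62.0 kcal/mol for the barrier in electronic energy above the minimum at the reactant end of the path at ωB97M-V/def2-TZVP//B3LYP-D3(BJ)/def2-SVP in the gas phase lies 16.4 kcal/mol under the calculated value. As for the profile, the path has a single stage.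

Geometry next, beginning with the bond that goes: the optimised structures have C1-H1 measuring 1.10 Å at the reactant end of the path, and then C1-H1 measuring 1.53 Å at the transition state. The forecast of 1.38 Å for C1-H1 is 0.15 Å shorter than the calculated value. The new bond on C6 comes with C6-H1 measuring 1.13 Å at the product end of the path and C6-H1 measuring 1.29 Å at the transition state. The forecast of 1.40 Å for C6-H1 is 0.11 Å longer than the calculated value. Side by side, C1-H1 at the transition state, 1.53 Å, is longer than C6-H1, 1.29 Å. The guess that H1 would stay slightly nearer C1 does not hold. In the ring itself the calculation shows C5-C6 measuring 1.55 Å at the reactant end of the path and C5-C6 measuring 1.81 Å at the transition state.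

Then the electrons. By bond order is meant the Wiberg bond order in the IAO basis, by charge the IAO charge, at B3LYP-D3(BJ)/def2-SVP. The three bonds that form or break stand at C6-H1 with a bond order of 0.53 at the transition state, C1-H1 with a bond order of 0.31 and C5-C6 with a bond order of 0.55. Next to these comes C1-C5 with a bond order of 1.18. C6-H1 stands at 59% of its change in bond order, and C1-H1 stands at 68% of its change in bond order. C5-C6 stands at 40% of its change in bond order. The three forming and breaking bonds have made 56% of their change in bond order on average. The blind forecast that the transition state would be central holds: the transition state is central.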